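The four-membered ring of `C1C[C:3](=[CH2:9])[C:7]1=[CH2:1]` carries two exocyclic methylene groups on neighbouring ring carbons: C9 is the methylene end on C3, C1 is the methylene end on C7, and C3 and C7 are bonded to each other. In `C[C:8]#[C:2]C=O` the triple bond joins C8, which bears a methyl group, to C2, which bears the aldehyde group. The product is `C[C:8]1=[C:2](C=O)[CH2:9][C:3]2=[C:7](CC2)[CH2:1]1`, in which a new six-membered ring shares the C7-C3 edge with the four-membered ring. Two bonds form, C1-C8 and C9-C2, so the methyl-bearing carbon ends up joined to C1 and the aldehyde-bearing carbon to C9. C7-C3 rises to a double bond, C1-C7 and C3-C9 each drop to a single bond, and C8-C2 goes from a triple to a double bond. As drawn, from left to right, this step is a Diels-Alder reaction with an alkyne as the dienophile. Turning an acyl group about its bond to the alkyne carbon can give more than one saddle point, and this record holds one, so its barrier is not shown to be the lowest; a check of eight reactions of amide, aldehyde, trifluoromethyl ketone and diester alkynes (b3lyp-d3bj with def2-svp, up to five starts each) found two to four, the two lowest about the same in height on six, close on two.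

How high is this saddle point, from which starting point is its height counted, and how far does the number move when the level of theory changes on the same geometries? A convention comes before any number: unless the sentence names something else, read every energy as electronic energy at ωB97M-V/def2-TZVP on geometries from B3LYP-D3(BJ)/def2-SVP in the gas phase and every barrier as measured from the separated molecules. The calculation gives this step a 21.3 kcal/mol barrier at ωB97M-V/def2-TZVP//B3LYP-D3(BJ)/def2-SVP in the gas phase, in electronic energy, above the separated molecules.

The separated molecules are one of two starting points. The partners also form a complex, a minimum at the reactant end of the path, and the count can begin there. From that minimum the step has a 26.5 kcal/mol barrier at ωB97M-V/def2-TZVP//B3LYP-D3(BJ)/def2-SVP in the gas phase, in electronic energy, above the complex of the two partners. How far apart do the two starting points lie? Counted from the complex of the two partners the barrier in electronic energy at B3LYP-D3(BJ)/def2-SVP in the gas phase is 7.2 kcal/mol higher than counted from the separated molecules. One caution: in a basis of this size each partner borrows the other's basis functions once the two are close, which lowers the complex and the transition state by a few kcal/mol against the separated molecules (basis-set superposition).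

The remaining question concerns the level of theory, with the structures held as they are. Across the levels, keeping the structures of the saddle point and of the minima on both sides as B3LYP-D3(BJ)/def2-SVP gave them, the barrier in electronic energy above the separated molecules in the gas phase is 14.8 kcal/mol at B3LYP-D3(BJ)/def2-SVP, 17.0 kcal/mol at B3LYP-D3(BJ)/def2-TZVP, 19.1 kcal/mol at M06-2X/6-311+G(d,p), 21.6 kcal/mol at ωB97X-D/def2-TZVP and 21.3 kcal/mol at ωB97M-V/def2-TZVP. Each of the other levels can also be set against the one that supplied the geometries. In that comparison, going from B3LYP-D3(BJ)/def2-SVP to B3LYP-D3(BJ)/def2-TZVP//B3LYP-D3(BJ)/def2-SVP, in electronic energy in the gas phase, raises the barrier, counted from the separated molecules, by 2.2 kcal/mol. Likewise, going from B3LYP-D3(BJ)/def2-SVP to M06-2X/6-311+G(d,p)//B3LYP-D3(BJ)/def2-SVP, in electronic energy in the gas phase, raises the barrier, counted from the separated molecules, by 4.3 kcal/mol. In the same way, going from B3LYP-D3(BJ)/def2-SVP to ωB97X-D/def2-TZVP//B3LYP-D3(BJ)/def2-SVP, in electronic energy in the gas phase, raises the barrier, counted from the separated molecules, by 6.8 kcal/mol.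

Where does the step lead? The path has a reaction energy of -56.5 kcal/mol at B3LYP-D3(BJ)/def2-SVP in the gas phase, in electronic energy, between the minima at the two ends of the path. The step has a reaction energy of -57.2 kcal/mol at ωB97M-V/def2-TZVP//B3LYP-D3(BJ)/def2-SVP in the gas phase, in electronic energy, between the minima at the two ends of the path.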